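Which end of the diene joins which end of the dienophile here, and how high does each barrier come out?

Start with what the drawing shows. The diene is `Br/[CH:3]=[CH:4]/[CH:9]=[CH2:6]`. Bromine sits on C3 at one end, and the other end, C6, is a methylene end with no substituent. Between them stand the two inner carbons, C4 and C9. The dienophile is `CC[C:1](C=O)=[CH2:7]`. Its C1 carries an ethyl group and a formyl group, and C7 is a methylene end.

Two new carbon-carbon bonds must form and a six-membered ring closes, but the ends can pair in two ways. In the ortho pairing, C6-C7 forms and C3-C1 forms: `Br/[CH:3]=[CH:4]/[CH:9]=[CH2:6].CC[C:1](C=O)=[CH2:7]>>CC[C@@:1]1(C=O)[C@H:3](Br)[CH:4]=[CH:9][CH2:6][CH2:7]1`. In the meta pairing, C6-C1 forms and C3-C7 forms: `Br/[CH:3]=[CH:4]/[CH:9]=[CH2:6].CC[C:1](C=O)=[CH2:7]>>CC[C@@:1]1(C=O)[CH2:6][CH:9]=[CH:4][C@@H:3](Br)[CH2:7]1`. Either way C4-C3 drops to a single bond, C6-C9 drops to a single bond, C9-C4 rises to a double bond and C7-C1 drops to a single bond. Each pairing comes in two shapes, named by the formyl group: in endo it points towards the diene's two inner carbons, in exo away from them. That gives four paths from the same two molecules: endo ortho, exo meta, endo meta and exo ortho.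

What would one expect from the structures alone? The forecaster judged that the electronic bias of bromine would be small. It reasoned that the ortho pairing would force the bromine-bearing C3 to bond to the doubly substituted C1. The forecaster thought that the meta pairing would spread the substituents over two different bonds. The forecaster expected that both meta paths would lie below both ortho paths. The forecaster argued that keeping the ethyl group clear of the diene would count for more than any endo overlap of the carbonyl group, but mistook exo for the shape that keeps the ethyl group clear, when in fact exo points it towards the diene's inner carbons. The forecaster expected that each exo path would lie below its endo partner.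

Unless something else is named, barriers are counted from the separated molecules and given in electronic energy, in the gas phase, at ωB97M-V/def2-TZVP//B3LYP-D3(BJ)/def2-SVP. The blind forecast that the barriers would rise in the order the exo meta path, the endo meta path, the exo ortho path and the endo ortho path does not hold: in rising order of the barrier in electronic energy above the separated molecules at ωB97M-V/def2-TZVP//B3LYP-D3(BJ)/def2-SVP in the gas phase: the endo ortho path, 18.0 kcal/mol, and the exo ortho path, 18.7 kcal/mol, about the same; the endo meta path, 19.8 kcal/mol, and the exo meta path, 20.2 kcal/mol, about the same.

Now follow the paths to their transition states, where the reacting atoms form a ring of six atoms. The bond orders are of Wiberg's kind, in the IAO basis, at B3LYP-D3(BJ)/def2-SVP.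

Begin with the endo ortho path, whose saddle point shows C6-C7 at 2.02 Å and C3-C1 at 2.68 Å at the transition state of the endo ortho path. C6-C7 has made 48% of its change in bond order, and C3-C1 has made 17% of its change in bond order. Which of the two bonds has come further? At the transition state of the endo ortho path, C6-C7 is further along than C3-C1.

The exo meta path pairs the ends the other way, with C6-C1 and C3-C7 as the bonds to watch. Its saddle point has C6-C1 at 2.48 Å and C3-C7 at 2.10 Å at the transition state of the exo meta path. C6-C1 has made 25% of its change in bond order, while C3-C7 has made 43% of its change in bond order. Here C3-C7 is further along than C6-C1 at the transition state of the exo meta path.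

The endo meta path keeps that pairing and comes to C6-C1 at 2.48 Å and C3-C7 at 2.10 Å at the transition state of the endo meta path. C6-C1 has made 24% of its change in bond order, while C3-C7 has made 44% of its change in bond order. C3-C7 is further along than C6-C1 at the transition state of the endo meta path.

Back on the ortho pairing, the exo ortho path shows C6-C7 at 2.02 Å and C3-C1 at 2.67 Å at the transition state of the exo ortho path. C6-C7 has made 48% of its change in bond order, and C3-C1 has made 20% of its change in bond order. At the transition state of the exo ortho path, C6-C7 is further along than C3-C1.

Where do these saddle points stand along the path? The transition state is early in all four paths.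

Now set the two ortho paths against each other. The barrier in electronic energy above the separated molecules at ωB97M-V/def2-TZVP//B3LYP-D3(BJ)/def2-SVP in the gas phase of the endo ortho path and that of the exo ortho path lie 0.7 kcal/mol apart, which counts as about the same. The endo ortho path and the exo ortho path lie too close to name a winner. Among the endo paths, the barrier in electronic energy above the separated molecules at ωB97M-V/def2-TZVP//B3LYP-D3(BJ)/def2-SVP in the gas phase of the endo meta path lies 1.8 kcal/mol above that of the endo ortho path. Set against the exo meta path, the barrier in electronic energy above the separated molecules at ωB97M-V/def2-TZVP//B3LYP-D3(BJ)/def2-SVP in the gas phase of the endo ortho path lies 2.2 kcal/mol below that of the exo meta path.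

Each path has one more figure to show. One is a barrier of 10.3 kcal/mol in electronic energy above the separated molecules at B3LYP-D3(BJ)/def2-SVP in the gas phase on the endo ortho path. Beside that stands a barrier of 13.5 kcal/mol in electronic energy above the separated molecules at B3LYP-D3(BJ)/def2-SVP in the gas phase on the exo meta path. Then comes a barrier of 13.2 kcal/mol in electronic energy above the separated molecules at B3LYP-D3(BJ)/def2-SVP in the gas phase on the endo meta path. With these goes a barrier of 10.8 kcal/mol in electronic energy above the separated molecules at B3LYP-D3(BJ)/def2-SVP in the gas phase on the exo ortho path.

Last, the products of the four paths. In rising order of the reaction energy in electronic energy between the separate, relaxed molecules of the two sides at ωB97M-V/def2-TZVP//B3LYP-D3(BJ)/def2-SVP in the gas phase: the exo ortho path, -45.0 kcal/mol, and the exo meta path, -44.9 kcal/mol, and the endo meta path, -44.8 kcal/mol, and the endo ortho path, -44.4 kcal/mol, about the same.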